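Start with the drawn structures. The hydrogen member is `N[c:2]1[cH:1][cH:3]o[n:7]1`, a five-membered ring that holds an oxygen and the nitrogen N7 side by side, with an amino group on C2. The ethyl member is `CC[c:3]1[cH:1][c:2](N)[n:7]o1`, the same ring with the same amino group. The one group that differs sits on C3, the ring carbon bonded to the oxygen.

What has to happen? In both members the bond C3-N7 forms across the ring, as in `N[c:2]1[n:7]o[cH:3][cH:1]1>>N[C:2]1=[CH:1][CH:3]2O[N:7]12`. The products `NC1=CC2ON12` and `CCC12C=C(N)N1O2` each hold a three-membered ring fused to a four-membered ring. The varied group therefore stands directly on an atom that takes up a new bond.

What would one expect from that position alone? The forecaster reasoned that two effects would pull against each other. It thought that an alkyl group might steady the flat starting ring somewhat, and that it would add a fourth heavy neighbour to the bridgehead carbon. Against this, the forecaster argued that C3 would turn electron-deficient as the nitrogen approached, and that an alkyl group should support such a carbon. It also thought that an alkyl group would help a small ring to close by compressing the angle between the remaining ring bonds. The forecaster judged that the helping effects would outweigh the penalty, so it expected the ethyl member to have the lower barrier by a narrow margin.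

A convention is needed for the energies: what follows is electronic energy at ωB97M-V/def2-TZVP on geometries from B3LYP-D3(BJ)/def2-SVP in the gas phase wherever nothing else is named, with each barrier counted from the minimum at the reactant end of the path. On the order of the two barriers, the blind forecast that the ethyl member would have the lower barrier holds: the barrier in electronic energy above the minimum at the reactant end of the path at ωB97M-V/def2-TZVP//B3LYP-D3(BJ)/def2-SVP in the gas phase for the hydrogen member, 90.8 kcal/mol, is higher than that for the ethyl member, 86.2 kcal/mol.

How wide is the gap between them? In the calculation, the barrier in electronic energy above the minimum at the reactant end of the path at ωB97M-V/def2-TZVP//B3LYP-D3(BJ)/def2-SVP in the gas phase of the ethyl member lies 4.6 kcal/mol below that of the hydrogen member. The blind forecast of 1.5 kcal/mol for the gap by which the ethyl member would lie below the other, both barriers taken in electronic energy above the minimum at the reactant end of the path at ωB97M-V/def2-TZVP//B3LYP-D3(BJ)/def2-SVP in the gas phase, came out 3.1 kcal/mol too small.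

Now the saddle points themselves, beginning with a word on the quantities: charges are IAO charges and bond orders are Wiberg bond orders in the IAO basis, at B3LYP-D3(BJ)/def2-SVP. Along the path, the transition state is early in both members. For the new bond and its nitrogen end, the two members are about the same in the C3-N7 distance and the charge on N7, all at the transition state.

The carbon end carries the varied group. On that atom, the charge on C3 at the transition state of the hydrogen member, 0.30 e, is more negative than that at the transition state of the ethyl member, 0.44 e.

Where does the step end? The optimised end points show that the reaction energy in electronic energy between the minima at the two ends of the path at ωB97M-V/def2-TZVP//B3LYP-D3(BJ)/def2-SVP in the gas phase for the hydrogen member, 67.0 kcal/mol, is higher than that for the ethyl member, 65.5 kcal/mol.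

What do the barriers look like with the energies of the geometry optimisation itself? The hydrogen member has a barrier of 93.7 kcal/mol in electronic energy above the minimum at the reactant end of the path at B3LYP-D3(BJ)/def2-SVP in the gas phase for the hydrogen member. The ethyl member has a barrier of 89.4 kcal/mol in electronic energy above the minimum at the reactant end of the path at B3LYP-D3(BJ)/def2-SVP in the gas phase for the ethyl member.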